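The forecaster thought first of the three-membered ring. I start there too, with the structures alone.

The reactant is `CC1=CC(O)C2CC12C`. With labels it is `C[C:2]1=[CH:5][CH:8]([OH:9])[CH:6]2C[C:4]12C`. I read off the bonds. C6 and C4 are joined, and an unlabelled methylene carbon bridges them into a cyclopropane. C4 carries a methyl group and is bonded to C2. C2 carries a methyl group and is double-bonded to C5. C5 is bonded to C8. C8 carries the hydroxyl oxygen O9 and is bonded to C6. That closes a five-membered ring.

The product is `C[C:2]1=[C:4](C)C[CH:6]([OH:9])[CH:8]=[CH:5]1`. Here the hydroxyl group stands on C6, and the drawn ring has six members. I list what must happen. C6-C4 breaks. C8-O9 breaks. C6-O9 forms. C4-C2 rises to a double bond. C2-C5 drops to a single bond. C8-C5 rises to a double bond. Good. That is the whole bookkeeping.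

Now the forecast, made from the structures only. The forecaster reasoned that opening the small ring should help the reaction along. It reasoned that the cost would lie in moving the oxygen from one carbon to its neighbour. The forecaster pictured a bridged arrangement in which the oxygen would be shared by both carbons. It thought that such an arrangement should separate charge, with positive character expected on the two carbons and negative character expected on the oxygen. The forecaster argued that nothing around the molecule would steady such a separation. It thought that the methyl groups and the emerging diene could spread the charge somewhat. The forecaster concluded that the oxygen shift would still set the height of the barrier. For the geometry, the forecaster pictured the ring bond as stretched but not yet severed. It pictured the oxygen as roughly midway between its old and its new partner. The forecaster inferred that the transition state should be central, since breaking and making would both be under way while the oxygen would still be shared.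

I move on to the calculation. Geometry comes before energy. At the saddle point the reacting atoms form a ring of six atoms, and the path runs in one stage. The mode that carries the molecule across has a single imaginary frequency of 895i cm-1.

I take the new bond to oxygen. The optimised structure has a C6-O9 distance of 1.92 Å at the transition state, against a C6-O9 distance of 1.42 Å at the product end of the path. On that length, the blind forecast of 1.95 Å for C6-O9 at the transition state came out 0.03 Å too long, which counts as a hit.

Next the ring bond. It starts with a C6-C4 distance of 1.51 Å at the reactant end of the path, and the saddle point shows a C6-C4 distance of 2.16 Å at the transition state. The forecast of 2.15 Å for C6-C4 came out 0.01 Å too short, which counts as a hit.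

The old bond to oxygen remains. I find a C8-O9 distance of 1.42 Å at the reactant end of the path and then a C8-O9 distance of 1.73 Å at the transition state.

Now the energy. I fix the convention once: what follows is electronic energy at ωB97M-V/def2-TZVP on geometries from B3LYP-D3(BJ)/def2-SVP in the gas phase wherever nothing else is named, with each barrier counted from the minimum at the reactant end of the path. The climb to the saddle point comes out as a barrier of 76.9 kcal/mol in electronic energy above the minimum at the reactant end of the path at ωB97M-V/def2-TZVP//B3LYP-D3(BJ)/def2-SVP in the gas phase. Set against this number, the blind forecast of 42.0 kcal/mol for the barrier in electronic energy above the minimum at the reactant end of the path at ωB97M-V/def2-TZVP//B3LYP-D3(BJ)/def2-SVP in the gas phase came out 34.9 kcal/mol too low. The other side of the path ends with a reaction energy in electronic energy between the minima at the two ends of the path at ωB97M-V/def2-TZVP//B3LYP-D3(BJ)/def2-SVP in the gas phase that comes to -8.3 kcal/mol.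

How far along do the bonds stand at the top? I need one more convention: charges are IAO charges and bond orders are Wiberg bond orders in the IAO basis, at B3LYP-D3(BJ)/def2-SVP. Bond by bond, C6-O9 has made 40% of its change in bond order at the transition state, C6-C4 has made 67% of its change in bond order and C8-O9 has made 41% of its change in bond order. Over all of them, the three forming and breaking bonds have made 49% of their change in bond order on average. As for where the saddle point lies on the path, the blind forecast that the transition state would be central holds: the saddle point is central.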